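Let us begin with the bonds. In `O[c:4]1[n:1][cH:3][o:5][cH:2]1` the bond O5-C3 breaks, and that is the only bond of the drawing that is lost outright. What does this do to the molecule? O5 and C3 both belong to a ring of five atoms, so the ring opens and a chain remains: `O[C:4]([N+:1]#[CH:3])=[CH:2][O-:5]`. Follow the chain with me. C3 stays on N1 and keeps its hydrogen, and C3-N1 rises to a triple bond in the drawing, with a formal positive charge on N1. N1 is still attached to C4, which carries the hydroxyl group as it did in the ring. C4 is joined to C2, and C2 holds O5, which now bears a formal negative charge. You see, then, a neutral ring turning into an open chain with two formal charges.

Now you want a number for this opening, and a number needs a convention. Here it is: barriers are counted from the minimum at the reactant end of the path; unless something else is named they are given in electronic energy, in the gas phase, at B3LYP-D3(BJ)/def2-SVP. The saddle point and the minima on both sides of it were optimised at B3LYP-D3(BJ)/def2-SVP, and every other level named below is a single point on those structures.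

How high is the saddle point above the ring? For the geometry's own level the calculation gives a barrier of 53.1 kcal/mol in electronic energy above the minimum at the reactant end of the path at B3LYP-D3(BJ)/def2-SVP in the gas phase. And where does the open chain lie? The same treatment yields a reaction energy of 49.6 kcal/mol in electronic energy between the minima at the two ends of the path at B3LYP-D3(BJ)/def2-SVP in the gas phase.

What happens to these values when the dispersion term is left out? You then obtain a barrier of 53.5 kcal/mol in electronic energy above the minimum at the reactant end of the path at B3LYP/def2-SVP//B3LYP-D3(BJ)/def2-SVP in the gas phase. Stated as a shift, at B3LYP-D3(BJ)/def2-SVP, in electronic energy, the D3(BJ) dispersion term moves the barrier, counted from the minimum at the reactant end of the path, by 0.4 kcal/mol, which counts as about the same. For the two ends of the path you find a reaction energy of 49.5 kcal/mol in electronic energy between the minima at the two ends of the path at B3LYP/def2-SVP//B3LYP-D3(BJ)/def2-SVP in the gas phase.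

That leaves one level to visit. What does it say about the same saddle point? It returns a barrier of 62.2 kcal/mol in electronic energy above the minimum at the reactant end of the path at M06-2X/def2-TZVP//B3LYP-D3(BJ)/def2-SVP in the gas phase. The open chain comes with a reaction energy of 57.1 kcal/mol in electronic energy between the minima at the two ends of the path at M06-2X/def2-TZVP//B3LYP-D3(BJ)/def2-SVP in the gas phase. How does this barrier stand against the one you started with? Here is the shift: going from B3LYP-D3(BJ)/def2-SVP to M06-2X/def2-TZVP//B3LYP-D3(BJ)/def2-SVP, in electronic energy in the gas phase, raises the barrier, counted from the minimum at the reactant end of the path, by 9.1 kcal/mol.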